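Note to self on the cyanate plus amino aldehyde step. What the forecaster could see: the two drawn reactants, the drawn product, and which bonds change. What it could not see: any energy, length or bond order from the calculation. The whole step is `C[NH:2]C[CH:7]=[O:9].C[O:8][C:1]#N>>C[O:8][CH:7](C[N:2](C)[C:1]#N)[OH:9]`. To fix the names, partner A is `C[O:8][C:1]#N`, which bears C1 and O8, and partner B is `C[NH:2]C[CH:7]=[O:9]`, which bears N2, H2, C7 and O9.

Reading the drawings: N2-C1 forms, C7-O8 forms and O9-H2 forms, while O8-C1 breaks and N2-H2 breaks. The methoxy group moves from the cyano carbon to the aldehyde carbon, and the amine proton ends up on the former carbonyl oxygen. The product is `COC(O)CN(C)C#N`. The reacting atoms make a ring of six at the transition state.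

Now the forecast. The forecaster reasoned that the attack of the amine nitrogen on the cyanate carbon would be the driving contact. It thought that the methoxy oxygen would be a reluctant leaving group, so its bond to the cyanate carbon should be strongly stretched while the new bond to the aldehyde carbon is still being made. The proton shift was expected to be only partial at the top, so the bond from nitrogen to hydrogen should be stretched moderately. The forecaster argued that many bonds being partly made and partly broken at once in a cyclic array should cost a lot of energy. With the attack advanced but the leaving and proton events incomplete, the forecaster concluded that the transition state would sit roughly midway.

On to the computed geometry, starting with the leaving group. The optimised path starts with an O8-C1 distance of 1.28 Å at the reactant end of the path, and the saddle point has an O8-C1 distance of 1.87 Å at the transition state. For this breaking bond, the forecast of 1.85 Å for O8-C1 is 0.02 Å shorter than the calculated value and counts as a hit. Next the proton: the amine begins with an N2-H2 distance of 1.02 Å at the reactant end of the path and reaches an N2-H2 distance of 1.09 Å at the transition state. The forecast of 1.22 Å for N2-H2 is 0.13 Å longer than the calculated value and counts as a hit. The three forming contacts at the same point are an N2-C1 distance of 1.45 Å, a C7-O8 distance of 1.78 Å and an O9-H2 distance of 1.69 Å.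

How far has each bond come? A convention for what comes next: by bond order is meant the Wiberg bond order in the IAO basis, by charge the IAO charge, at B3LYP-D3(BJ)/def2-SVP. On the heavy-atom side, N2-C1 has covered 77% of the way to its product bond order at the transition state, and O8-C1 has covered 71% of the way to its product bond order. For the methoxy capture, C7-O8 has covered 49% of the way to its product bond order. The proton pair is at another place on the scale: N2-H2 has covered 24% of the way to its product bond order, and O9-H2 has covered 18% of the way to its product bond order. Along the path itself, along the path N2-H2 lags behind N2-C1, and along the path N2-H2 and O9-H2 change together. Electron flow between the molecules also shows up, since partner A has taken up 0.39 e of charge at the transition state. As an overall measure, on average the several forming and breaking bonds stand at 48% of their change in bond order at the transition state. Where the saddle point lies on the path: the blind forecast that the transition state would be central holds: the saddle point is central.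

Finally the energies. Convention for these notes: energies are given in electronic energy at ωB97M-V/def2-TZVP//B3LYP-D3(BJ)/def2-SVP in the gas phase, unless something else is named, and a barrier is counted from the complex of the two partners. The step ends with a reaction energy of -14.1 kcal/mol in electronic energy between the minima at the two ends of the path at ωB97M-V/def2-TZVP//B3LYP-D3(BJ)/def2-SVP in the gas phase. For a check of the climb across functionals I note a barrier in electronic energy above the complex of the two partners at B3LYP-D3(BJ)/def2-SVP in the gas phase that comes to 44.2 kcal/mol. A second functional yields a barrier in electronic energy above the complex of the two partners at M06-2X/def2-TZVP//B3LYP-D3(BJ)/def2-SVP in the gas phase that comes to 47.9 kcal/mol. The value I keep as reference is a barrier in electronic energy above the complex of the two partners at ωB97M-V/def2-TZVP//B3LYP-D3(BJ)/def2-SVP in the gas phase that comes to 45.5 kcal/mol. Against that number, the blind forecast of 40.0 kcal/mol for the barrier in electronic energy above the complex of the two partners at ωB97M-V/def2-TZVP//B3LYP-D3(BJ)/def2-SVP in the gas phase lies 5.5 kcal/mol under the calculated value.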